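`C[C@H:5]1[CH:8]=[C:2](C2CCC2)[CH2:7][S:1]1(=O)=O>>C/[CH:5]=[CH:8]/[C:2](C1CCC1)=[CH2:7].O=[S:1]=O`

`CC(=O)OC[C:2]1=[CH:8][C@H:5](C)[S:1](=O)(=O)[CH2:7]1>>CC(=O)OC[C:2](/[CH:8]=[CH:5]/C)=[CH2:7].O=[S:1]=O`

The two reactions drawn here belong to one class: read from left to right, each is a cheletropic loss of sulfur dioxide from a 3-sulfolene to a diene.

What stays the same in the cyclobutyl member and the acetoxymethyl member is the ring and how it comes apart. Each starts from a five-membered ring of one sulfur and four carbons, with two oxygens double-bonded to the sulfur. Walking round the ring from the sulfur S1, you meet C5, which carries a methyl group and one hydrogen, then C8, then C2, then the ring methylene C7, which is bonded to S1. C8 and C2 share the ring double bond. In both reactions C5-S1 and C7-S1 break. Inside the carbon chain, C8-C2 drops to a single bond, C5-C8 rises to a double bond, and C2-C7 rises to a double bond. The one change between the members is the group on C2: a four-membered carbon ring, joined through one of its carbons, in the cyclobutyl member; a methylene carrying an acetoxy group through its oxygen in the acetoxymethyl member. That group sits on an atom whose bonds change order; C2 is one bond from C7 and two from S1. The products are sulfur dioxide and an open-chain diene, with the methyl on C5 and the varied group still on C2.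

The geometries come from B3LYP-D3(BJ)/def2-SVP for both kinds of energy, the harmonic frequencies from the same level; two barriers that lie 1.0 kcal/mol or less apart count as too close to call; every barrier below is computed at B3LYP-D3(BJ)/def2-SVP in the gas phase; a barrier means, for both members, the height above the reactant at its lowest located minimum; 298.15 K and 1 atm, ideal gas, are the conditions of the free energies.

The cyclobutyl member comes to a barrier of 19.7 kcal/mol in electronic energy, the acetoxymethyl member to one of 16.2 kcal/mol; between the two lies a gap of 3.5 kcal/mol, the acetoxymethyl member being the lower.

In free energy the barrier is 16.8 kcal/mol for the cyclobutyl member and 15.0 kcal/mol for the acetoxymethyl member; the acetoxymethyl member's is the lower by 1.8 kcal/mol.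

Going from electronic energy to free energy, the barrier of the cyclobutyl member moves by -2.9 kcal/mol, that of the acetoxymethyl member by -1.2 kcal/mol; with its sign, as the acetoxymethyl member's barrier less the cyclobutyl member's, the gap reads -3.5 kcal/mol and then -1.8 kcal/mol: a move of 1.7 kcal/mol.

Across 397 counted pairs of 293 reactions in this class, 2.5 kcal/mol is the median size of a barrier's move and 0.4 kcal/mol that of a gap's; eight of ten gaps move by 1.2 kcal/mol or less; among the 225 pairs with a called gap in electronic energy the order is the same in free energy for 179, the other way round for none and too close to call for 46; this pair is among those counted.

Where a further pair of the class comes in, the estimate of the gap in free energy is the gap in electronic energy, to within 1.2 kcal/mol in eight cases of ten; against a gap's 0.4 kcal/mol, a barrier's own median move is 2.5 kcal/mol: twice as much or more; how true the harmonic treatment is lies outside these numbers.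

This pair's own move of the gap, 1.7 kcal/mol, lies beyond the 1.2 kcal/mol of eight in ten; the order of the two holds, with the acetoxymethyl member the lower in electronic energy as in free energy.

How often such an estimate holds was counted on some computed cases of the class; for further cases it may hold less often.

Outside that comparison, on the same geometries, the more reliable ωB97M-V/def2-TZVP gives electronic barriers of 34.5 kcal/mol for the cyclobutyl member and 30.7 kcal/mol for the acetoxymethyl member.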